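`N[NH:5][CH3:7].N[CH:2]=[CH2:1]`

How hard is it for a methyl group to move from a nitrogen onto one carbon of a double bond while that nitrogen closes onto the other carbon?

The forecaster pictured one four-center shift in which the methyl carbon C7 would leave N5 for C1 and N5 would close onto C2. It reasoned that a saturated carbon would have to pass between the departing nitrogen and the arriving carbon in a quasi-planar, pentacoordinate arrangement. The forecaster judged such an in-plane transfer to be geometrically awkward and electronically unfavorable. It expected the amino group on C2 to help somewhat. It reasoned that this group should polarize the double bond and make C1 the electron-rich end and C2 the electron-poor end. The forecaster pictured the methyl group moving as a cation-like fragment toward C1. It expected N5 to attack C2 as a good nucleophile with help from its neighbouring amino group. This complementarity of charge should lower the barrier, but the forecaster argued that it could not remove the cost of moving a methyl group through a four-center arrangement. The barrier should then be a compromise between the awkward shift and that help. At the transition state the forecaster expected C7-N5 to be stretched with C7 still bridging. It expected N5-C2 to be somewhat shorter because the contact to the electrophilic carbon should develop ahead of the carbon-carbon bond. Because bond breaking and bond making should be comparably advanced, the forecaster concluded that the transition state should lie centrally along the path.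

Now let us look at the molecules themselves. Partner A is `[CH3:7][NH:5]N`, which bears N5 and C7, and partner B is `[CH2:1]=[CH:2]N`, which bears C1 and C2. N5 carries C7 and an amino group, and C2 carries the other amino group. C1 is the terminal carbon of the double bond, and C2-C1 drops to a single bond in the product. Two bonds form, C7-C1 and N5-C2, and C7-N5 breaks, so the methyl carbon changes partner. The reacting atoms make up a ring of four atoms at the transition state. The path runs in one stage.

How high does the path climb? What follows is electronic energy at ωB97M-V/def2-TZVP on geometries from B3LYP-D3(BJ)/def2-SVP in the gas phase wherever nothing else is named, with each barrier counted from the complex of the two partners. One number to start from is a 73.6 kcal/mol barrier in electronic energy above the separated molecules at B3LYP-D3(BJ)/def2-SVP in the gas phase. The figure to hold on to is an 80.3 kcal/mol barrier in electronic energy above the complex of the two partners at ωB97M-V/def2-TZVP//B3LYP-D3(BJ)/def2-SVP in the gas phase. The blind forecast of 50.0 kcal/mol for the barrier in electronic energy above the complex of the two partners at ωB97M-V/def2-TZVP//B3LYP-D3(BJ)/def2-SVP in the gas phase came out 30.3 kcal/mol too low. The whole step comes with a reaction energy of -24.8 kcal/mol in electronic energy between the minima at the two ends of the path at ωB97M-V/def2-TZVP//B3LYP-D3(BJ)/def2-SVP in the gas phase.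

What does each partner pay on the way up? The electronic distortion energy of partner A at B3LYP-D3(BJ)/def2-SVP in the gas phase, 59.6 kcal/mol, is larger than that of partner B, 37.9 kcal/mol. Between the two, the calculation has an electronic interaction energy of -23.8 kcal/mol between the two distorted partners at the transition state at B3LYP-D3(BJ)/def2-SVP in the gas phase.

How long are the changing bonds at the top? Take the bond that breaks: in the calculation the path holds C7-N5 at 1.46 Å at the reactant end of the path and then C7-N5 at 2.00 Å at the transition state. The forecast of 2.10 Å for C7-N5 came out 0.10 Å too long, which counts as a hit. Now the new bond to C2, where the optimised structures have N5-C2 at 1.45 Å at the product end of the path, against N5-C2 at 1.53 Å at the transition state. The forecast of 2.00 Å for N5-C2 came out 0.47 Å too long. The other new bond shows C7-C1 at 2.52 Å, then C7-C1 at 1.53 Å at the product end of the path.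

Lengths alone leave open how the electrons have moved, so we need two more measures. By bond order is meant the Wiberg bond order in the IAO basis, by charge the IAO charge, at B3LYP-D3(BJ)/def2-SVP. The frontier orbitals of the partners come in here as well. The gap from the HOMO of partner B to the LUMO of partner A at B3LYP-D3(BJ)/def2-SVP, 7.0 eV, is larger than the gap from the HOMO of partner A to the LUMO of partner B at B3LYP-D3(BJ)/def2-SVP, 6.4 eV. Between the molecules, partner A has given up 0.23 e of charge at the transition state, and partner B has taken up 0.23 e of charge at the transition state.

Now the bonds one at a time. Three of them are in play: N5-C2 with a bond order of 0.84 at the transition state, C7-C1 with a bond order of 0.44 and C7-N5 with a bond order of 0.47. Beside them stands C2-C1 with a bond order of 1.12.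

How far has each bond come? N5-C2 has covered 83% of the way to its product bond order. At C7, C7-N5 has covered 55% of the way to its product bond order, and C7-C1 has covered 43% of the way to its product bond order. Along the path N5-C2 changes before C7-N5, and along the path C7-C1 lags behind N5-C2. The calculation also gives a synchronicity of 0.81 at the transition state. On average the three forming and breaking bonds stand at 60% of their change in bond order at the transition state. The blind forecast that the transition state would be central does not hold: this is a late transition state.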